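Picture the forecaster at the start of this case. It could see the structures, the bonds that change, the level, the medium and the question asked. What could it not see? Any number of the calculation. Here is the step it had in front of it: `CCC[n:2]1[n:5][n:8][c:3](C(F)(F)F)[n:7]1>>CCC[N-:2][N+:7]#[C:3]C(F)(F)F.[N:5]#[N:8]`.

The step drawn here, read from left to right, is a loss of dinitrogen from a 2,5-disubstituted tetrazole to a nitrile imine.

Read the drawing with me. The ring has five atoms, which run N2, N5, N8, C3 and N7 around it. The propyl group sits on N2 and the trifluoromethyl group sits on C3. Which bonds have to go? C3-N8 breaks and N2-N5 breaks, so N5 and N8 leave as dinitrogen, while N2, N7 and C3 stay joined in the nitrile imine.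

What would you forecast from that alone? The forecaster reasoned that both breaking bonds were partly double, and that this should weigh on the barrier. It reasoned that the gain from forming dinitrogen would come only beyond the saddle point. It thought the propyl group on N2 would help the developing negative charge only slightly. The forecaster argued that the trifluoromethyl group would draw electron density from C3, and that this should add a little to the barrier. The forecaster concluded with a single figure for that barrier. The forecaster guessed a stretched length for C3-N8 and another for N2-N5 at the saddle point. It reasoned that both bonds would need to stretch before the triple bond of the dipole could develop, so the transition state should sit in the middle of the path.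

Now open the calculation, and take the geometry up front. What happens to C3-N8? The calculation begins with a C3-N8 distance of 1.35 Å at the reactant end of the path and reaches a C3-N8 distance of 1.79 Å at the transition state. The forecast of 2.12 Å for C3-N8 was 0.33 Å too long.

Turn to the nitrogen-nitrogen bond. The computed path runs from an N2-N5 distance of 1.33 Å at the reactant end of the path to an N2-N5 distance of 2.26 Å at the transition state. The forecast of 2.02 Å for N2-N5 was 0.24 Å too short.

Is this structure a real saddle point? It carries a single imaginary frequency of 429i cm-1. Which bond moves in that mode? Of the stretching of the two breaking bonds in the imaginary mode, C3-N8 makes up 88%.

To say how far each bond has come, you need the yardstick, and the bond orders are of Wiberg's kind, in the IAO basis and the charges are IAO charges, at B3LYP-D3(BJ)/def2-SVP. At the saddle point the calculation shows a C3-N8 bond order of 0.52 at the transition state beside an N2-N5 bond order of 0.27. What of the bonds around them? In the same structure you find a C3-N7 bond order of 1.79, an N5-N8 bond order of 2.57 and an N7-N2 bond order of 1.55. Counted as progress, C3-N8 has made 63% of its change in bond order, and N2-N5 has made 80% of its change in bond order. The two breaking bonds have made 71% of their change in bond order on average.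

Where on the path does that put the saddle point? The blind forecast that the transition state would be central does not hold: the saddle point is late. And the sequence of events? Along the path N2-N5 changes before C3-N8, and the path has a single stage.

That leaves the energy. What follows is free energy (low modes after Grimme, 1 atm) at PBE0-D3(BJ)/def2-TZVP on geometries from B3LYP-D3(BJ)/def2-SVP in the gas phase wherever nothing else is named, with each barrier counted from the minimum at the reactant end of the path. For the step as drawn the calculation has a reaction energy of 24.3 kcal/mol in free energy (low modes after Grimme, 1 atm) between the minima at the two ends of the path at PBE0-D3(BJ)/def2-TZVP//B3LYP-D3(BJ)/def2-SVP in the gas phase. Last comes the climb to the saddle point, with a barrier in free energy (low modes after Grimme, 1 atm) above the minimum at the reactant end of the path at PBE0-D3(BJ)/def2-TZVP//B3LYP-D3(BJ)/def2-SVP in the gas phase that comes to 48.5 kcal/mol. The blind forecast of 38.0 kcal/mol for the barrier in free energy (low modes after Grimme, 1 atm) above the minimum at the reactant end of the path at PBE0-D3(BJ)/def2-TZVP//B3LYP-D3(BJ)/def2-SVP in the gas phase was 10.5 kcal/mol too low. For steps of this kind the more reliable ωB97M-V/def2-TZVP puts the reaction energy about 5 kcal/mol lower than PBE0-D3(BJ)/def2-TZVP does, which would make it about +19 kcal/mol in free energy for this step.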